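The bonds that have to be made and broken carry their atom labels in the reaction as drawn: `N#CC[CH:3]=[CH2:10].O=[N+]([O-])c1cccc([C:5](=[O:9])[O:1][OH:8])c1>>N#CC[C@H:3]1[CH2:10][O:8]1.O=[N+]([O-])c1cccc([C:5]([OH:9])=[O:1])c1`. The step drawn here, read from left to right, is an epoxidation of an alkene by a peracid (the Prilezhaev reaction). Three bonds form, C10-O8, C3-O8 and H8-O9, and two break, O8-H8 and O8-O1. Three others change order as drawn: C10-C3 drops to a single bond, O1-C5 rises to a double bond, and C5-O9 drops to a single bond.

The alkene `[CH2:10]=[CH:3]CC#N` is a chain of four carbons with its double bond, C10-C3, at one end. C10 is a methylene end with two hydrogens and no other substituent. C3 bears one hydrogen and a methylene group, and that methylene group carries the cyano group, which is joined directly to neither alkene carbon. The peracid `[O:9]=[C:5]([O:1][OH:8])c1cccc([N+](=O)[O-])c1` has a benzene ring with two substituents in a meta relationship: a nitro group and the peracid group. In the peracid group, C5 is attached to the ring, has a double bond to O9 and a single bond to O1. O1 is joined to O8, and O8 bears H8. O8 is the oxygen that passes to the alkene, and H8 passes from O8 to O9.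

New in the epoxide `N#CC[C@H:3]1[CH2:10][O:8]1` is a three-membered ring of C3, C10 and O8, with C3 drawn as a stereocentre. New in `[O:1]=[C:5]([OH:9])c1cccc([N+](=O)[O-])c1` is a carboxylic acid group, in which O1 is the carbonyl oxygen on C5 and O9 bears the former H8. The nitro group, the benzene ring, the cyano group and its methylene group stand unchanged.

Geometries from B3LYP-D3(BJ)/def2-SVP; on them electronic energies in the gas phase, barriers from the separated molecules. This step's barrier reads 28.5 kcal/mol at M06-2X/def2-TZVP and 24.2 kcal/mol at ωB97M-V/def2-TZVP, a move by -4.3 kcal/mol. The class's own record, 149 steps computed alike: a median move of -3.9 kcal/mol, eight of ten from -4.4 kcal/mol to -3.1 kcal/mol: this step lies inside that span. The barrier at M06-2X/def2-TZVP with the class's median added came within 0.8 kcal/mol of the barrier at ωB97M-V/def2-TZVP in eight of ten or more of these steps: allow for as much on a next step of the class. Tried on this step: 24.6 kcal/mol expected, 24.2 kcal/mol found at ωB97M-V/def2-TZVP: off by 0.4 kcal/mol, inside the allowance.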